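`CCC/[C:6](C)=[S+:4]/[O-:5].CS[C:2]#[C:1]C`

The bonds of this case change in a ring of five atoms at the saddle point, C6, S4, O5, C1 and C2, and the reaction as drawn is `CCC/[C:6](C)=[S+:4]/[O-:5].CS[C:2]#[C:1]C>>CCC[C@@:6]1(C)[S:4][O:5][C:1](C)=[C:2]1SC`. As drawn, from left to right, this step is a 1,3-dipolar cycloaddition of a sulfine (a thiocarbonyl oxide) to an alkyne. This sulfine has two forms, and this step starts from the one with the larger group on carbon across from the oxygen; its barrier and reaction energy count from that form alone.

Read from the structures, C6 of the sulfine carries a methyl and a propyl group and is joined to S4, which bears O5. The alkyne carries a methyl group on C1 and a methylthio group on C2. Two bonds form, C6-C2 and O5-C1. C6-S4 drops to a single bond, and C2-C1 is a triple bond as drawn on the left and a double bond as drawn on the right. How high is the barrier of this step? How far does that number differ from one level to another, and what of the reaction energy?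

Here the level is B3LYP-D3(BJ)/def2-SVP in the gas phase, energies are told in electronic energy and a barrier is measured from the separated molecules, save where something else is named. The saddle point and the minima on both sides were optimised at this level, and each other level below is a single point on those structures.

The shifts come ahead of the barriers, and one basis set is exchanged to begin with: from B3LYP-D3(BJ)/def2-SVP to B3LYP-D3(BJ)/6-31G(d)//B3LYP-D3(BJ)/def2-SVP the barrier, counted from the separated molecules, moves by 0.2 kcal/mol: the two values count as about the same; both barriers are in electronic energy in the gas phase. A second functional enters next, and with it the same basis set: from B3LYP-D3(BJ)/def2-SVP to M06-2X/6-31G(d)//B3LYP-D3(BJ)/def2-SVP the barrier, counted from the separated molecules, rises by 3.5 kcal/mol; both barriers are in electronic energy in the gas phase. That functional also appears with the remaining basis set: from B3LYP-D3(BJ)/def2-SVP to M06-2X/6-311+G(d,p)//B3LYP-D3(BJ)/def2-SVP the barrier, counted from the separated molecules, rises by 5.3 kcal/mol; both barriers are in electronic energy in the gas phase. A third functional closes the series: from B3LYP-D3(BJ)/def2-SVP to ωB97X-D/6-311+G(d,p)//B3LYP-D3(BJ)/def2-SVP the barrier, counted from the separated molecules, rises by 8.9 kcal/mol; both barriers are in electronic energy in the gas phase.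

The barriers themselves stand in the same order. The computed starting value is a barrier of 11.6 kcal/mol at B3LYP-D3(BJ)/def2-SVP in the gas phase, in electronic energy, above the separated molecules. The first single point yields a barrier of 11.8 kcal/mol at B3LYP-D3(BJ)/6-31G(d)//B3LYP-D3(BJ)/def2-SVP in the gas phase, in electronic energy, above the separated molecules. The calculation then gives a barrier of 15.1 kcal/mol at M06-2X/6-31G(d)//B3LYP-D3(BJ)/def2-SVP in the gas phase, in electronic energy, above the separated molecules. Next in the series stands a barrier of 16.9 kcal/mol at M06-2X/6-311+G(d,p)//B3LYP-D3(BJ)/def2-SVP in the gas phase, in electronic energy, above the separated molecules. The last entry is a barrier of 20.5 kcal/mol at ωB97X-D/6-311+G(d,p)//B3LYP-D3(BJ)/def2-SVP in the gas phase, in electronic energy, above the separated molecules.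

Now the reaction energies, in the same order of levels, for the path from the two open molecules to the closed ring as drawn. The series opens with a -61.9 kcal/mol reaction energy at B3LYP-D3(BJ)/def2-SVP in the gas phase, in electronic energy, between the separate, relaxed molecules of the two sides. The first single point returns a -60.4 kcal/mol reaction energy at B3LYP-D3(BJ)/6-31G(d)//B3LYP-D3(BJ)/def2-SVP in the gas phase, in electronic energy, between the separate, relaxed molecules of the two sides. Next comes a -65.7 kcal/mol reaction energy at M06-2X/6-31G(d)//B3LYP-D3(BJ)/def2-SVP in the gas phase, in electronic energy, between the separate, relaxed molecules of the two sides. The following entry is a -60.2 kcal/mol reaction energy at M06-2X/6-311+G(d,p)//B3LYP-D3(BJ)/def2-SVP in the gas phase, in electronic energy, between the separate, relaxed molecules of the two sides. The series ends with a -57.6 kcal/mol reaction energy at ωB97X-D/6-311+G(d,p)//B3LYP-D3(BJ)/def2-SVP in the gas phase, in electronic energy, between the separate, relaxed molecules of the two sides. Outside that comparison, ωB97M-V/def2-TZVP, which benchmarks usually find more accurate, gives this step a barrier of 21.4 kcal/mol and a reaction energy of -50.8 kcal/mol on the same geometries.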